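Begin with the groups that sit on and next to the reacting atoms in this step: `CC(=O)c1ccc([C@H:3]2[CH:4]=[CH:6][CH2:7][S@:2](=O)[O:8]2)cc1>>CC(=O)c1ccc(/[CH:3]=[CH:4]/[CH:6]=[CH2:7])cc1.O=[S:2]=[O:8]`. As drawn, from left to right, this step is a retro-hetero-Diels-Alder loss of sulfur dioxide from a sultine to a diene.

What does C3 carry? It carries one hydrogen and a benzene ring with an acetyl group para to C3, and it is bonded to the ring oxygen O8 and to the alkene carbon C4. What stands next along the ring? C4 and C6 are the two alkene carbons, each with one hydrogen, and C6 is bonded to C7, a methylene carbon. C7 is bonded to the sulfur, S2. And what does S2 carry? It is bonded to C7 and to O8, and it carries a further oxygen outside the ring, drawn with a double bond. Read round from C3, the ring of the sultine runs C3, C4, C6, C7, S2, O8: six atoms, with the sulfur and O8 side by side.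

Which bonds change? Two ring bonds break: C7-S2 breaks, and C3-O8 breaks. C7-C6 rises to a double bond, C4-C3 rises to a double bond, and C6-C4 drops to a single bond. O8-S2 rises to a double bond.

What is new in the products? The carbon chain is now open, with the benzene ring on C3 drawn trans to C6 across the new double bond, and C7 is a methylene end. S2 now bears only O8 and the other oxygen, as sulfur dioxide.

Geometries from B3LYP-D3(BJ)/def2-SVP; on them electronic energies in the gas phase, barriers from the reactant at its lowest located minimum. At B3LYP-D3(BJ)/def2-SVP this step's barrier is 15.6 kcal/mol, at ωB97M-V/def2-TZVP 21.3 kcal/mol: a move by +5.7 kcal/mol. Eight of ten of the 82 steps of its class computed alike show a move between +3.5 kcal/mol and +8.0 kcal/mol, with a median of +5.3 kcal/mol: this step lies inside that span. What to allow for on a next step of this class computed alike: 2.7 kcal/mol around the barrier at B3LYP-D3(BJ)/def2-SVP with the class's median added, as in eight of ten or more of these steps. This step's own sum, 20.9 kcal/mol, misses its barrier at ωB97M-V/def2-TZVP by 0.4 kcal/mol: within the allowance; with nothing added the two barriers lie 5.7 kcal/mol apart; this step is one of the 82 steps counted.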